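In the terminal alkyne `N#Cc1cccc([C:2]#[CH:4])c1`, C2 bears a benzene ring that carries a cyano group meta to the alkyne, and C4 bears a hydrogen atom. In the sulfenic acid `C[S:6][OH:7]`, S6 bears a methyl group and O7, and O7 bears H7. The product side is one molecule, `C[S@:6](/[CH:4]=[CH:2]/c1cccc(C#N)c1)=[O:7]`. The step drawn here, read from left to right, is a syn addition of a sulfenic acid to an alkyne over five centres, giving the vinyl sulfoxide. Two new bonds stand on the product side: C2-H7 and C4-S6. The bond that is gone is O7-H7, and H7 passes from O7 to C2. C2-C4, a triple bond in the alkyne, is a double bond in the product. In the product, C2 carries the cyanophenyl ring and the former H7, while C4 carries S6 and a hydrogen atom. S6 is bonded there to the methyl group, to C4 and to O7. The link between sulfur and oxygen is drawn single in the acid and double in the sulfoxide. The sulfur atom of the product is drawn as a stereocentre, and the sulfinyl group and the cyanophenyl ring stand trans across the alkene. The geometries come from B3LYP-D3(BJ)/def2-SVP and stay the same at both levels; each reaction energy is taken between the separate, relaxed molecules of the two sides; electronic energies in the gas phase are used throughout. For this step the calculation gives a reaction energy of -26.7 kcal/mol at B3LYP-D3(BJ)/def2-SVP and of -31.5 kcal/mol at ωB97M-V/def2-TZVP, a shift of -4.8 kcal/mol. Over 289 counted steps of this class, the shift has its median at -4.4 kcal/mol; -5.1 kcal/mol to -2.8 kcal/mol holds eight of ten; this step is among those counted and lies inside that span. As to a further step of the class, take 4.4 kcal/mol off its reaction energy at B3LYP-D3(BJ)/def2-SVP to estimate the one at ωB97M-V/def2-TZVP, with a margin of 1.6 kcal/mol, that span's farthest reach from its median; what the margin covers is the shift's spread among the counted steps, not the error of either level. Applied to this step, the rule turns -26.7 kcal/mol into -31.1 kcal/mol (less 4.4 kcal/mol), against -31.5 kcal/mol at ωB97M-V/def2-TZVP; 0.4 kcal/mol apart, inside the margin.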